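Four groups sit on the reacting atoms of `COC(=O)[C:9]#[N+:6][N-:3]C.C[C:4]#[C:7]c1ccoc1>>COC(=O)[c:9]1[n:6][n:3](C)[c:4](C)[c:7]1-c1ccoc1`: a methyl ester group on C9, a methyl group on N3, a second methyl group on C4, and on C7 a furan ring, joined through a ring carbon that has no bond to the ring oxygen. As drawn, from left to right, this step is a 1,3-dipolar cycloaddition of a nitrile imine to an alkyne.

What does each reactant bring? The nitrile imine is `C[N-:3][N+:6]#[C:9]C(=O)OC`. In it, C9 is triple-bonded to N6, N6 carries the formal positive charge, and N3, singly bonded to N6, carries the formal negative charge. The alkyne is `C[C:4]#[C:7]c1ccoc1`. Its triple bond joins C4 and C7, and neither of these carbons bears a hydrogen.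

Which atoms become bonded? Two bonds form: C9-C7 and N3-C4. C9 and N3 are the two ends of the chain through N6, and each end takes one alkyne carbon.

What does the product look like as drawn? It is the pyrazole `COC(=O)[c:9]1[n:6][n:3](C)[c:4](C)[c:7]1-c1ccoc1`, and it carries no formal charge. Its ring runs C9, N6, N3, C4, C7 and back to C9. C9-N6 and C7-C4, both triple in the reactants, are ring bonds here.

Where do the groups stand on that ring? The ester group and the furan ring occupy adjacent carbons, and the methyl group on N3 is the neighbour of the methyl group on C4.

The zero of every barrier is the separated molecules; the barriers told here are electronic energies, all at B3LYP-D3(BJ)/def2-SVP; a solvent model enters by single points alone, on the geometries optimised in the gas phase.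

In the gas phase this step's barrier is 6.2 kcal/mol; in a conductor-like polarizable continuum model of toluene it is 7.3 kcal/mol; the shift with the change of medium is +1.1 kcal/mol.

Across the 341 steps counted in this class, the median of the shifts is +1.2 kcal/mol, and +0.8 kcal/mol to +1.7 kcal/mol is the span of eight in ten; this step, itself counted, lies within that span.

For a further step that belongs to this class, add 1.2 kcal/mol to the value in the gas phase, and the result estimates that step's barrier in the conductor-like model of toluene; the margin on that is 0.5 kcal/mol, the span's greatest distance from the median; that margin is on the change of medium alone.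

Worked through for this step, 6.2 kcal/mol plus 1.2 kcal/mol equals 7.4 kcal/mol, while the conductor-like model of toluene gives 7.3 kcal/mol; the two lie 0.1 kcal/mol apart, inside the margin; without the 1.2 kcal/mol of the rule the gap is 1.1 kcal/mol.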